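Let's begin at the reactant end of the path, with both partners as drawn and every bond in its place: `COC[NH2+:6][BH3-:5].C[C:7](CC(F)(F)F)=[O:9]>>COC[NH:6][BH2:5].C[C@@H:7](CC(F)(F)F)[OH:9]`.

As drawn, from left to right, this step is a transfer of two hydrogens from an amine borane to a carbonyl group.

Take the left-hand partner, `[BH3-:5][NH2+:6]COC`, and read it with me. B5 and N6 are bonded to each other, N6 carries the formal positive charge and B5 the formal negative charge. You see H5 on B5 and H6 on N6. These two hydrogens change partners. N6 also holds a further hydrogen and a methoxymethyl group, and B5 holds two further hydrogens.

Now the right-hand partner, `C[C:7](=[O:9])CC(F)(F)F`. Here C7 is the carbonyl carbon, doubly bonded to O9. C7 also carries a methyl group and a methylene group, and that methylene group bears the trifluoromethyl group.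

Next, compare the two sides of the arrow. On the right you find `C[C@H:7]([OH:9])CC(F)(F)F`, where C7 holds the former H5 and O9 holds the former H6, beside `[BH2:5][NH:6]COC`, where N6 and B5 have each given up one hydrogen. So two bonds form, H6-O9 and H5-C7, and two break, H6-N6 and B5-H5. C7-O9 drops to a single bond. Both hydrogens come from the amine borane and both end up on the carbonyl group, H5 on carbon and H6 on oxygen. The methoxymethyl group and the trifluoromethyl group stand unchanged on both sides of the arrow.

Before you walk the path, one convention: unless the sentence names something else, read every energy as electronic energy at B3LYP-D3(BJ)/def2-SVP in the gas phase and every barrier as measured from the complex of the two partners. And a word on the bonds: by bond order is meant the Wiberg bond order in the IAO basis. The path has a single stage.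

Now follow H5 and H6 in the calculation: at 26% of the stretch of the path in which the bonds change, the electronic energy at B3LYP-D3(BJ)/def2-SVP in the gas phase is 10.5 kcal/mol above the complex of the two partners, with H6-O9 at 1.51 Å (bond order 0.17), H5-C7 at 1.58 Å (0.24), H6-N6 at 1.07 Å (0.72), B5-H5 at 1.28 Å (0.69).

Where does the transition state lie? 35% of the stretch of the path in which the bonds change lies before the transition state.

How high does it stand? The calculation gives a barrier that comes to 12.0 kcal/mol in electronic energy above the complex of the two partners at B3LYP-D3(BJ)/def2-SVP in the gas phase. Next to that stands a barrier that comes to 17.0 kcal/mol in electronic energy above the complex of the two partners at ωB97M-V/def2-TZVP//B3LYP-D3(BJ)/def2-SVP in the gas phase.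

And is that transition state early or late? Judged by how far the bond changes have come at the transition state, 39% on average (under 40% early, over 60% late), the transition state is early; the per cent of the stretch says where it lies on the way, which is another measure.

Then look again at H5 and H6 on the computed path: at 100% of the stretch of the path in which the bonds change, the electronic energy at B3LYP-D3(BJ)/def2-SVP in the gas phase is 9.5 kcal/mol below the complex of the two partners, with H6-O9 at 0.97 Å (bond order 0.81), H5-C7 at 1.11 Å (0.89), H6-N6 at 2.02 Å (0.06), B5-H5 at 2.03 Å (0.05).

From the point at 100% of that stretch the energy has 4.1 kcal/mol yet to fall to the minimum at the product end of the path. The computed step closes with a reaction energy of -13.6 kcal/mol in electronic energy between the minima at the two ends of the path at B3LYP-D3(BJ)/def2-SVP in the gas phase.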